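As drawn, `[CH2:4]=[CH:3]/[CH:1]=[CH:7]\[C:6](=[CH2:2])OC` is an open chain of six carbons, C2, C6, C7, C1, C3 and C4, carrying three double bonds. C6 bears a methoxy group. C2 and C4 are unsubstituted methylene ends, and the middle double bond holds its two chain substituents on the same side. In the product `CO[C:6]1=[CH:7][CH:1]=[CH:3][CH2:4][CH2:2]1` the two ends are joined, so a six-membered ring closes. The new bond C4-C2 forms. C4-C3 drops to a single bond, and C6-C2 drops to a single bond as well, as does C1-C7. C3-C1 rises to a double bond, and C7-C6 rises to a double bond. The methoxy group stays on C6, which remains an alkene carbon of the ring, while C2 and C4 become saturated.

From the structures alone, the forecaster reasoned that the oxygen lone pair would polarise the C6-C2 double bond and make C2 the electron-richer end. It expected this to bring the barrier slightly under that of the unsubstituted hydrocarbon closure. The forecaster thought that the main cost would still be the twisting of the terminal methylenes out of conjugation and their approach to bonding distance. For the energy of reaction, the forecaster argued that the trade of a pi bond for a sigma bond should be strongly favourable, and that the product would keep a conjugated diene with the methoxy group still attached to it.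

A word on convention comes before any value: what follows is electronic energy at ωB97M-V/def2-TZVP on geometries from B3LYP-D3(BJ)/def2-SVP in the gas phase wherever nothing else is named, with each barrier counted from the reactant at its lowest located minimum. For the ring closure the calculation finds a barrier of 32.2 kcal/mol in electronic energy above the reactant at its lowest located minimum at ωB97M-V/def2-TZVP//B3LYP-D3(BJ)/def2-SVP in the gas phase. On the height of the saddle point, the blind forecast of 28.0 kcal/mol for the barrier in electronic energy above the reactant at its lowest located minimum at ωB97M-V/def2-TZVP//B3LYP-D3(BJ)/def2-SVP in the gas phase lies 4.2 kcal/mol under the calculated value. The blind forecast of -17.0 kcal/mol for the reaction energy in electronic energy between the separate, relaxed molecules of the two sides at ωB97M-V/def2-TZVP//B3LYP-D3(BJ)/def2-SVP in the gas phase lies 4.9 kcal/mol over the calculated value.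

The same saddle point can be quoted in other kinds of energy. For the vibrational ground level, going from electronic energy to electronic energy with zero-point energy at B3LYP-D3(BJ)/def2-SVP in the gas phase moves the barrier, counted from the reactant at its lowest located minimum, by 0.4 kcal/mol, which counts as about the same. Thermal terms then lead to a barrier of 31.1 kcal/mol in enthalpy above the reactant at its lowest located minimum at ωB97M-V/def2-TZVP//B3LYP-D3(BJ)/def2-SVP in the gas phase. With the entropy term included, going from electronic energy to free energy (harmonic, 1 atm) at B3LYP-D3(BJ)/def2-SVP in the gas phase moves the barrier, counted from the reactant at its lowest located minimum, by 0.3 kcal/mol, which counts as about the same. The soft vibrations can be handled differently, and the result is a barrier of 32.4 kcal/mol in free energy (low modes after Grimme, 1 atm) above the reactant at its lowest located minimum at ωB97M-V/def2-TZVP//B3LYP-D3(BJ)/def2-SVP in the gas phase. The standard state of a free energy fixes the reference concentration or pressure at which every species is counted, a molar concentration being the usual choice for dissolved species. Under the molar convention, going from electronic energy to free energy (low modes after Grimme, 1 M) at B3LYP-D3(BJ)/def2-SVP in the gas phase moves the barrier, counted from the reactant at its lowest located minimum, by 0.2 kcal/mol, which counts as about the same.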